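The forecaster's first thought on seeing `C(=C\c1cc(C)[c:3](c(/C=N/c2nccs2)c1)[O-:8])/C(=O)c1cccs1.[CH3:6][Br:2]>>C(=C\c1cc([c:3](c(c1)C)[O:8][CH3:6])/C=N/c1nccs1)/C(=O)c1cccs1.[Br-:2]` was that the methyl carbon C6 would be the most open carbon possible for an incoming nucleophile. The step is a halide displacement at carbon by an aryloxide. As drawn, O8 bears the formal negative charge and is bonded to the ring carbon C3, while C6 carries Br2. The bond O8-C6 forms and the bond C6-Br2 breaks.

The forecaster reasoned that bromide should be a good leaving group, so the step should be intrinsically easy. To the forecaster, the complication lay in the nucleophile. It reasoned that the negative charge on O8 would spread into the ring and on toward the imine, the enone carbonyl and the thiazole ring. The forecaster judged that this spreading should make O8 a weaker and softer nucleophile than simple phenoxide. It also reasoned that the same spreading would weaken the attraction between the anion and the bromomethane. The forecaster expected the saddle point to lie above the separated species in electronic energy. It reasoned that joining two molecules into one at standard state should add a further cost in free energy, and its barrier estimate came from those two contributions. The forecaster argued that a stabilised anion should make the step only moderately exothermic. It concluded that the transition state should be fairly central or slightly late. The forecaster expected C6-Br2 to be stretched clearly beyond its normal length, and it expected O8-C6 to remain longer than in the finished product.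

Geometries and energies were taken from OrbMol v2 (a neural network potential). Gas-phase free energy (298 K and 1 atm, Grimme's treatment of low modes) is meant, counted from the isolated molecules, except where stated. For this single step, the calculation arrives at a barrier that comes to 24.9 kcal/mol. The blind guess of 14.0 kcal/mol for the barrier lies 10.9 kcal/mol under the calculated value. The path was followed from one starting conformer.

The structure of the saddle point comes next. Bond orders (Wiberg) and charges come from GFN2-xTB. The two bonds being exchanged appear there with an O8-C6 bond order of 0.38 in the transition structure and a C6-Br2 bond order of 0.52. The bond from the ring to the attacking oxygen enters the picture as well, with a C3-O8 bond order of 1.35. The three reacting atoms on the axis are arranged with O8-C6-Br2 at 178° at the saddle. As for the two partners, the substrate has given up charge at the transition state, and the bromomethane has taken up charge at the saddle point.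

The lengths complete the account. The reactant bromomethane has C6-Br2 at 1.95 Å at the path's reactant end. The optimised saddle point has a C6-Br2 separation of 2.44 Å at the transition state. The guess of 2.30 Å for C6-Br2 is 0.14 Å shorter than the calculated value. Turning to the new bond, the product has O8-C6 of length 1.45 Å at the end of the path. The saddle point has an O8-C6 separation of 1.93 Å in the transition state. The guess of 1.96 Å for O8-C6 is 0.03 Å longer than the calculated value. The potential mimics ωB97M-V with def2-TZVPD.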